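What the forecaster could see was the drawn reaction, `C[C:2](C)=[NH:1].CO[C:8](=O)[O:3]C>>CO[C:8](=O)[NH:1][C:2](C)(C)[O:3]C`, with the list of bonds that change; what it could not see was any computed length, bond order or energy. The reactants are the imine `C[C:2](C)=[NH:1]` and the carbonate `CO[C:8](=O)[O:3]C`, and the product is the single molecule `CO[C:8](=O)[NH:1][C:2](C)(C)[O:3]C`. Read off the drawings, N1-C8 forms and C2-O3 forms, while C8-O3 breaks. C2-N1, drawn double in the imine, drops to a single bond in the product. The reacting atoms N1, C2, O3 and C8 make up a ring of four atoms at the transition state. In the carbonate, C8 bears two methoxy groups and a carbonyl oxygen. In the imine, C2 bears two methyl groups.

The forecaster reasoned that a small ring of reacting atoms, with neither catalyst nor proton shuttle at hand, should make the climb costly. It thought that the two alkoxy groups on C8 would weaken that carbon as an electrophile. The forecaster judged that the two methyl groups would leave C2 hindered and only weakly electrophilic. The forecaster pictured a transition state in which the methoxy oxygen O3 would be in transit between the two carbons. It reasoned that separating charge without a solvent should be expensive, so that O3 should stay close to both C8 and C2. The forecaster expected C8-O3 to be stretched well beyond its reactant length, and it expected C2-O3 to be a little longer than that. The forecaster assumed an energy balance close to even, and it concluded that the transition state would be central. For the barrier, the forecaster thought of the range it associated with uncatalysed exchanges across four centres, and it expected a value in the lower part of that range.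

The RGD1 data set reports no path followed from this saddle point at a DFT level; it assigned the saddle point to this reaction with a trained classifier. The saddle point and the energies are the set's: electronic energies at B3LYP-D3/TZVP in the gas phase, each side as the set optimised it, each molecule on its own. Ours, at B3LYP-D3(BJ)/def2-SVP on the set's geometries, are the bond orders (Wiberg, IAO basis) and the IAO charges.

The geometry comes before the energies. For the breaking bond, the optimised saddle point has C8-O3 at 1.91 Å at the transition state. The forecast of 2.00 Å for C8-O3 was 0.09 Å too long, which counts as a hit. The contact between the same oxygen and the imine carbon appears as C2-O3 at 2.30 Å. On this second distance, the forecast of 2.10 Å for C2-O3 was 0.20 Å too short. The two distances to O3 can be set side by side: C8-O3 at the transition state, 1.91 Å, is shorter than C2-O3, 2.30 Å. The remaining forming bond of the ring is found as N1-C8 at 1.51 Å at the transition state.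

Bond orders describe the same picture in another currency. The analysis gives N1-C8 with a bond order of 0.82 and C8-O3 with a bond order of 0.39, alongside C2-O3 with a bond order of 0.19. The imine bond shows up as C2-N1 with a bond order of 1.51. Expressed as shares of the change between reactant and product, N1-C8 has made 70% of its change in bond order, and C8-O3 has made 64% of its change in bond order. For the third bond, C2-O3 has made 21% of its change in bond order. Two rankings are supported by these shares: at the transition state, C2-O3 is less advanced than N1-C8, and at the transition state, C2-O3 is less advanced than C8-O3. A single figure for the three bonds is also available: on average the three forming and breaking bonds stand at 52% of their change in bond order at the transition state. As to where the saddle point stands between the two sides, the blind forecast that the transition state would be central holds: the saddle point is central.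

The energies close the case. The balance of the step comes out as a -14.2 kcal/mol reaction energy. At this level, measured from the separate reactants, the step is more downhill than the near-even balance that the forecaster assumed. The back reaction faces a reverse barrier of 54.4 kcal/mol above the product. In the forward direction the data set has a barrier of 40.2 kcal/mol above the separate reactants. The blind forecast of 46.0 kcal/mol for the barrier was 5.8 kcal/mol too high.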